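Let us begin with what the forecaster could see and what it could not. It had the structures, the bonds that change, the level and the medium in front of it, and it had no number from the calculation. We stand where it stood, so let us write the step across the board: `CC(C)(C)OC[C:6](C)=[O+:3][BH3-:7]>>CC(C)(C)OC[C@H:6](C)[O:3][BH2:7]`.

The step drawn here, read from left to right, is a hydride shift from boron to carbon in the Lewis adduct of a borane and a carbonyl compound.

Let us read the left side slowly. O3 is bound to B7 and drawn double to C6, with a formal plus charge on O3 and a formal minus charge on B7. B7 holds H7 and two further hydrogens. C6 bears a methyl group and a methylene group, and that methylene leads through an ether oxygen to a tert-butyl group. On the right side, the former H7 stands on C6, and C6 has become a stereocentre with four single bonds. The formal charges on O3 and B7 are gone. So H7-C6 forms, B7-H7 breaks, and C6-O3 drops to a single bond.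

From these structures the forecaster worked toward a barrier and a shape. It reasoned that C6 would be strongly activated by the boron already bound to O3, so that the hydride would need to travel a short way before bonding begins. It thought that the methyl and alkoxymethyl groups on C6 would raise the barrier slightly compared with an aldehyde adduct. The tert-butyl ether was thought to be a remote spectator. The boron keeps two hydrogens, and the forecaster expected it to let go of the departing hydride easily. The forecaster reasoned that a hydride shift inside a preformed adduct should be facile, with a barrier below those of bimolecular reductions. The forecaster judged that the cyclic path and the pyramidalization of C6 would keep the transition state near the centre. It expected B7-H7 to be stretched moderately beyond its normal length, and H7-C6 should still be appreciably long at that point.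

Now we turn to the calculation, and we need to agree on our energies. Throughout, energies are given in electronic energy with zero-point energy at ωB97M-V/def2-TZVP//B3LYP-D3(BJ)/def2-SVP in the gas phase, unless something else is named, and a barrier is counted from the reactant at its lowest located minimum.

Let us take the whole step across the board. From one side to the other the calculation gives a reaction energy of -29.2 kcal/mol in electronic energy with zero-point energy between the separate, relaxed molecules of the two sides at ωB97M-V/def2-TZVP//B3LYP-D3(BJ)/def2-SVP in the gas phase.

And how high is the climb? For this hydrogen to move, the calculation has a barrier of 14.4 kcal/mol in electronic energy with zero-point energy above the reactant at its lowest located minimum at ωB97M-V/def2-TZVP//B3LYP-D3(BJ)/def2-SVP in the gas phase. The blind forecast of 9.0 kcal/mol for the barrier in electronic energy with zero-point energy above the reactant at its lowest located minimum at ωB97M-V/def2-TZVP//B3LYP-D3(BJ)/def2-SVP in the gas phase came out 5.4 kcal/mol too low.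

Where is the hydrogen at the saddle point? We take the carbon side to begin with. The optimised structure ends with H7-C6 measuring 1.10 Å at the product end of the path, and the saddle point has H7-C6 measuring 2.13 Å at the transition state. The forecast of 1.48 Å for H7-C6 came out 0.65 Å too short.

Now we look at the boron side. The path opens with B7-H7 measuring 1.23 Å at the reactant end of the path, and the saddle point has B7-H7 measuring 1.24 Å at the transition state. The forecast of 1.38 Å for B7-H7 came out 0.14 Å too long.

How far have the bonds come, then? We fix our terms for this: the charges are IAO charges and the bond orders are of Wiberg's kind, in the IAO basis, at B3LYP-D3(BJ)/def2-SVP. At the saddle point we find H7-C6 with a bond order of 0.04 at the transition state and B7-H7 with a bond order of 0.90. Around O3 the structure has C6-O3 with a bond order of 1.48 and B7-O3 with a bond order of 0.52.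

We can write the charges in pairs on the board. C6 shows a charge of 0.42 e on C6 at the reactant end of the path and then a charge of 0.47 e on C6 at the transition state. B7 shows a charge of -0.27 e on B7 at the reactant end of the path and then a charge of -0.20 e on B7 at the transition state.

Counted as progress, H7-C6 has made 2% of its change in bond order, and B7-H7 has made 6% of its change in bond order. On average the two forming and breaking bonds stand at 4% of their change in bond order. Along the whole route, the path runs in one stage. On the look of the saddle point, the blind forecast that the transition state would be central does not hold: this is an early transition state.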